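Bonds to change, labelled as in `C[N:3]1[C:2](=O)[CH2:6][C@H:8]1C1CCC1>>C[N:3]=[C:2]=O.C1CC([CH:8]=[CH2:6])C1`: C6-C2 breaks, C8-N3 breaks.

As drawn, from left to right, this step is a [2+2] cycloreversion of a beta-lactam to an alkene and an isocyanate.

The left side is one molecule, built on a four-membered ring with a carbonyl group in it. Going round that ring: N3, C2, C6, C8, then back to N3. N3 carries a methyl group. C2 is the carbonyl carbon, double-bonded to its oxygen. C6 is a plain methylene. C8 carries one hydrogen and a cyclobutyl group, and it is the one stereocentre in the drawing.

The right side is two separate molecules. One is methyl isocyanate, a chain running from the methyl group through N3 and C2 to the oxygen. The other is vinylcyclobutane: C8 is the alkene carbon bearing the cyclobutyl group, and C6 is the methylene end.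

New on the product side are two double bonds, and each joins a pair of atoms already bonded on the left. C6-C8 rises to a double bond. N3-C2 rises to a double bond. C2 ends up with two double bonds, one to N3 and one to oxygen. The stereocentre drawn at C8 has no counterpart on the right.

Both levels are run on one set of geometries, from B3LYP-D3(BJ)/def2-SVP; by reaction energy is meant the difference between the separate, relaxed molecules of the two sides; all energies are electronic energies in the gas phase.

At B3LYP/def2-SVP this step's reaction energy is 14.3 kcal/mol; at B3LYP-D3(BJ)/def2-SVP it is 20.2 kcal/mol: the reaction energy shifts by +5.9 kcal/mol.

Among the 46 steps counted for this class, the shift has its median at +5.2 kcal/mol; +4.4 kcal/mol to +6.2 kcal/mol holds eight of ten; this step is among those counted and lies inside that span.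

For a further step in this class, the reaction energy at B3LYP-D3(BJ)/def2-SVP is estimated as the one at B3LYP/def2-SVP plus 5.2 kcal/mol, usually to within 1.0 kcal/mol, that span's farthest reach from its median; it is the shift's spread that the margin measures: how near either level comes to the true value is another matter.

On this step: 14.3 kcal/mol plus 5.2 kcal/mol gives 19.5 kcal/mol; the value computed at B3LYP-D3(BJ)/def2-SVP is 20.2 kcal/mol; the two values lie 0.7 kcal/mol apart, inside the margin; taken over unchanged, the value at B3LYP/def2-SVP would lie 5.9 kcal/mol from the one at B3LYP-D3(BJ)/def2-SVP.

How often such an estimate holds was counted on some computed cases of the class; for further cases it may hold less often.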